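In `[CH2:8]=[CH:4][CH:7]=[O:1]` the aldehyde group sits directly on the vinyl unit: C7 carries the carbonyl oxygen O1 and one hydrogen, C4 joins C7 to the terminal methylene carbon C8, and these four atoms carry no further substituent. In `C1C[CH:9]=[CH:2]1` the double bond C2-C9 lies in a ring of four carbons. C2 and C9 each carry one hydrogen and one ring methylene group, and the two methylene groups are bonded to each other, so the two alkene carbons are alike as drawn. The whole step reads `[CH2:8]=[CH:4][CH:7]=[O:1].C1C[CH:9]=[CH:2]1>>C1C[C@@H:9]2[O:1][CH:7]=[CH:4][CH2:8][C@H:2]12`. The step drawn here, read from left to right, is a hetero-Diels-Alder reaction of a heterodiene with an alkene.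

The four atoms O1, C7, C4 and C8 make up the heterodiene, with O1 and C8 as its two ends, and C2 and C9 are the alkene carbons. Two bonds form between the molecules: C8-C2 is a new carbon-carbon bond, and O1-C9 is a new carbon-oxygen bond. C7-O1 drops to a single bond. C8-C4 drops to a single bond, and C2-C9 drops to a single bond as well. C4-C7 rises to a double bond. At the saddle point the reacting atoms C8, C4, C7, O1, C9 and C2 form a ring of six atoms, and the transition state is exo. The product `C1C[C@@H:9]2[O:1][CH:7]=[CH:4][CH2:8][C@H:2]12` holds a new six-membered ring with one oxygen in it, fused at C2-C9 to the four-membered ring. C9 now bears O1, C2 now bears C8, the enol ether unit of the new ring runs from O1 through C7 to C4, and C2 and C9 are drawn as stereocentres.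

Gas phase, electronic energies, barriers from the separated molecules; the geometries come from B3LYP-D3(BJ)/def2-SVP. +6.7 kcal/mol: by so much this step's barrier moves from B3LYP-D3(BJ)/def2-SVP, 14.7 kcal/mol, to ωB97M-V/def2-TZVP, 21.4 kcal/mol. Among the 153 steps of its class computed alike the median move is +7.1 kcal/mol; between +6.2 kcal/mol and +8.0 kcal/mol lie eight of ten: this step lies inside that span. For a next step of this class computed alike: add the class's median to the barrier at B3LYP-D3(BJ)/def2-SVP and allow for 0.9 kcal/mol: so near the sum came to the barrier at ωB97M-V/def2-TZVP in eight of ten or more of these steps. On this step itself 14.7 kcal/mol with the median added gives 21.8 kcal/mol, 0.4 kcal/mol from the 21.4 kcal/mol at ωB97M-V/def2-TZVP: within that allowance.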